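A forecaster working blind had the drawn structures, the bonds that change, the level and the medium in hand, and no number of the calculation. In the reactant `[CH2:5]=[CH:4][CH2:11][O:8][c:9]1[cH:2][cH:3][cH:1]c(-c2cccc(F)c2)c1`, O8 links the ring carbon C9 to the methylene carbon C11 of an allyl group, whose double bond joins C4 and C5. C2 is a ring carbon next to C9, and the fluorophenyl group stands on the ring carbon para to C2. In the product `[CH2:11]=[CH:4][CH2:5][C@@H:2]1[CH:3]=[CH:1]C(c2cccc(F)c2)=C[C:9]1=[O:8]`, C2 carries a hydrogen and the allyl group, now attached through C5, while C9 bears O8 as a ketone oxygen. C2-C5 forms and O8-C11 breaks. C9-O8, C11-C4 and C3-C1 each rise to a double bond, and C4-C5, C2-C9 and C2-C3 each drop to a single bond. The ring of the transition state has six atoms, O8, C9, C2, C5, C4 and C11, and its shape is a boat; C2-C3 and C3-C1 stand outside it.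

The step drawn here, read from left to right, is a Claisen-type [3,3]-sigmatropic rearrangement of an allyl vinyl or allyl aryl ether, sulfide or amine.

The forecaster reasoned that the ring gives up its benzene character in this step, so the product should lie above the reactant. It reasoned that the barrier should exceed that of an aliphatic allyl vinyl ether. The boat was expected to cost extra through eclipsing and poorer orbital alignment. The forecaster judged that the fluorophenyl group should only slightly perturb the barrier, and that the unsubstituted allyl group should add no bias. For the geometry, the forecaster pictured a somewhat dissociative transition state. It expected the carbon-oxygen bond to be well stretched, and it expected the forming carbon-carbon bond to be longer and looser. The forecaster concluded that the transition state should be central, with the two bonds about equally made and broken.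

The calculation sets a C2-C5 distance of 1.55 Å at the product end of the path against a C2-C5 distance of 2.26 Å at the transition state. The forecast of 2.25 Å for C2-C5 came out 0.01 Å too short, which counts as a hit. The breaking bond runs from an O8-C11 distance of 1.42 Å at the reactant end of the path to an O8-C11 distance of 2.20 Å at the transition state. The forecast of 2.10 Å for O8-C11 came out 0.10 Å too short, which counts as a hit.

By bond order is meant the Wiberg bond order in the IAO basis, by charge the IAO charge, at B3LYP-D3(BJ)/def2-SVP. How far have the two main bonds come? The optimised structure has C2-C5 with a bond order of 0.35 at the transition state and O8-C11 with a bond order of 0.25. Within the six-atom ring, the aryl side shows C9-O8 with a bond order of 1.46 and C2-C9 with a bond order of 1.17. The allyl side shows C11-C4 with a bond order of 1.54 and C4-C5 with a bond order of 1.42. Outside that ring stand C2-C3 with a bond order of 1.27 and C3-C1 with a bond order of 1.58. C2-C5 has covered 36% of the way to its product bond order, and O8-C11 has covered 73% of the way to its product bond order. Breaking is thus further ahead of making than the forecaster expected in calling the two bonds about equally made and broken. The two forming and breaking bonds have made 55% of their change in bond order on average, with a synchronicity of 0.66 at the transition state. The blind forecast that the transition state would be central holds: the saddle point is central. At the transition state, C2-C5 is less advanced than O8-C11. The path has a single stage, and along the path C2-C5 lags behind O8-C11.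

The charges come next, atom by atom. On the oxygen side of the breaking bond stands O8 with a charge of -0.33 e at the reactant end of the path, set against O8 with a charge of -0.46 e at the transition state. Its carbon partner has C11 with a charge of -0.04 e at the reactant end of the path, set against C11 with a charge of -0.16 e at the transition state. Across the forming bond, the ring end has C2 with a charge of -0.20 e at the reactant end of the path, set against C2 with a charge of -0.16 e at the transition state. The allyl end has C5 with a charge of -0.29 e at the reactant end of the path, set against C5 with a charge of -0.20 e at the transition state.

What remains is the energy of the step. Barriers are counted from the minimum at the reactant end of the path; unless something else is named they are given in electronic energy with zero-point energy, in the gas phase, at ωB97M-V/def2-TZVP//B3LYP-D3(BJ)/def2-SVP. The overall change comes to a 9.6 kcal/mol reaction energy in electronic energy with zero-point energy between the minima at the two ends of the path at ωB97M-V/def2-TZVP//B3LYP-D3(BJ)/def2-SVP in the gas phase. A surrounding continuum enters next. Going from the gas phase to a conductor-like polarizable continuum model of toluene at B3LYP-D3(BJ)/def2-SVP, in electronic energy, lowers the barrier, counted from the reactant at its lowest located minimum, by 1.1 kcal/mol. Going from the gas phase to a conductor-like polarizable continuum model of acetonitrile at B3LYP-D3(BJ)/def2-SVP, in electronic energy, lowers the barrier, counted from the reactant at its lowest located minimum, by 2.0 kcal/mol. Last comes the barrier itself, taken across several functionals. The barrier in electronic energy with zero-point energy above the minimum at the reactant end of the path in the gas phase, always with the saddle point and the minima on both sides as optimised at B3LYP-D3(BJ)/def2-SVP, comes to 35.8 kcal/mol at B3LYP-D3(BJ)/def2-SVP, 42.8 kcal/mol at M06-2X/6-311+G(d,p), 45.0 kcal/mol at M06-2X/6-31G(d), 41.0 kcal/mol at ωB97X-D/6-311+G(d,p) and 42.8 kcal/mol at ωB97M-V/def2-TZVP. The blind forecast of 36.0 kcal/mol for the barrier in electronic energy with zero-point energy above the minimum at the reactant end of the path at ωB97M-V/def2-TZVP//B3LYP-D3(BJ)/def2-SVP in the gas phase came out 6.8 kcal/mol too low.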